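Two bonds have to break in `N#C[C:6]1=[C:3](C#N)[C@H:10]2[CH2:1][CH2:5][C@@H:8]1[CH:9]=[C:7]2C(=O)C(F)(F)F>>N#C[c:6]1[c:3](C#N)[cH:10][c:7](C(=O)C(F)(F)F)[cH:9][cH:8]1.[CH2:1]=[CH2:5]`: C10-C1 and C8-C5. Both belong to the two-carbon bridge of `N#C[C:3]1=[C:6](C#N)[C@H:8]2[CH:9]=[C:7](C(=O)C(F)(F)F)[C@@H:10]1[CH2:1][CH2:5]2`, which runs from C10 through C1 and C5 to C8. C10 and C8 are the bridgeheads of this bicyclic frame, and they also belong to a six-membered ring made up of C3, C6, C8, C9, C7 and C10. In that ring, C3 and C6 are joined by a double bond and each carries a cyano group; C7 is joined to C9 by a double bond and carries the trifluoroacetyl group. On the product side, the ring stands as the arene `N#Cc1ccc(C(=O)C(F)(F)F)cc1C#N` with all three substituents in place, and C5-C1 rises to a double bond in `C=C`.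

The step drawn here, read from left to right, is a retro-Diels-Alder loss of an alkene from a bicyclooctadiene to an arene.

The saddle point and the minima on both sides were optimised at B3LYP-D3(BJ)/def2-SVP in the gas phase, and every other level here is a single point on those geometries. How high is the barrier for the departure of C1 and C5 as ethene? What reaction energy separates the two sides? How far do these numbers differ from one basis set to another?

The level is B3LYP-D3(BJ)/def2-SVP in the gas phase and the energies are given in electronic energy, unless something else is named; a barrier is counted from the reactant at its lowest located minimum. For the step as drawn, the calculation gives a barrier in electronic energy above the reactant at its lowest located minimum at B3LYP-D3(BJ)/def2-SVP in the gas phase that comes to 30.9 kcal/mol. Across the whole step stands a reaction energy in electronic energy between the separate, relaxed molecules of the two sides at B3LYP-D3(BJ)/def2-SVP in the gas phase that comes to 7.9 kcal/mol.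

A second basis set comes next, with the geometries kept. Its single points yield a barrier in electronic energy above the reactant at its lowest located minimum at B3LYP-D3(BJ)/6-31G(d)//B3LYP-D3(BJ)/def2-SVP in the gas phase that comes to 30.6 kcal/mol. For the two sides of the step, they yield a reaction energy in electronic energy between the separate, relaxed molecules of the two sides at B3LYP-D3(BJ)/6-31G(d)//B3LYP-D3(BJ)/def2-SVP in the gas phase that comes to 8.0 kcal/mol. In electronic energy in the gas phase, the change from B3LYP-D3(BJ)/def2-SVP to B3LYP-D3(BJ)/6-31G(d)//B3LYP-D3(BJ)/def2-SVP moves the barrier, counted from the reactant at its lowest located minimum, by 0.3 kcal/mol, which counts as about the same.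

A third basis set remains, again on those geometries. The saddle point now stands at a barrier in electronic energy above the reactant at its lowest located minimum at B3LYP-D3(BJ)/def2-TZVP//B3LYP-D3(BJ)/def2-SVP in the gas phase that comes to 28.3 kcal/mol. The two sides of the step are separated by a reaction energy in electronic energy between the separate, relaxed molecules of the two sides at B3LYP-D3(BJ)/def2-TZVP//B3LYP-D3(BJ)/def2-SVP in the gas phase that comes to 2.2 kcal/mol. In electronic energy in the gas phase, the change from B3LYP-D3(BJ)/def2-SVP to B3LYP-D3(BJ)/def2-TZVP//B3LYP-D3(BJ)/def2-SVP lowers the barrier, counted from the reactant at its lowest located minimum, by 2.6 kcal/mol. Outside that comparison, ωB97M-V/def2-TZVP, which benchmarks usually find more accurate, gives this step a barrier of 37.0 kcal/mol and a reaction energy of +10.4 kcal/mol on the same geometries.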